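`O=S(=O)(c1ccccc1)[N:6]=[N+:3]=[N-:8].CC(=O)O[CH:7]=[CH2:1]>>CC(=O)O[C@H:7]1[N:8]=[N:3][N:6](S(=O)(=O)c2ccccc2)[CH2:1]1`

`O=S(=O)(c1ccccc1)[N:6]=[N+:3]=[N-:8].N#CC[CH:7]=[CH2:1]>>N#CC[C@@H:7]1[N:8]=[N:3][N:6](S(=O)(=O)c2ccccc2)[CH2:1]1`

Each of the two reactions drawn here, read from left to right, is a 1,3-dipolar cycloaddition of an azide to an alkene.

The single change between the two structures is the group on C7: an acetoxy group in the acetoxy member, a cyanomethyl group in the cyanomethyl member. The acetoxy group is joined to C7 through its single-bonded oxygen, and the cyanomethyl group through its methylene carbon, which carries the cyano group. The azide is benzenesulfonyl azide in both members: a phenyl ring sits on a sulfur with two oxygens, and that sulfur sits on N6 of the chain N6, N3, N8, with a formal plus charge on N3 and a formal minus charge on N8. The alkene is vinyl acetate in the acetoxy member and allyl cyanide in the cyanomethyl member; in each, the double bond runs from C7 to the methylene end, C1.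

In both reactions two bonds form: N6-C1 and N8-C7. C1-C7 drops to a single bond, and N6-N3 drops to a single bond. The group that differs sits directly on C7, an atom that takes a new bond. Each product has a five-membered ring of three nitrogens and two carbons, in the sequence N6, N3, N8, C7, C1, with a double bond drawn between N3 and N8 and the sulfonyl group on N6. All the atoms of both partners end up in the product.

For either member a barrier is the height above the separated molecules; the energies at both levels rest on the geometries optimised at B3LYP-D3(BJ)/def2-SVP; the barriers are given in electronic energy, in the gas phase; which barrier is the lower is said only for gaps over 1.0 kcal/mol.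

For the acetoxy member the barrier at M06-2X/def2-TZVP is 24.7 kcal/mol, for the cyanomethyl member it is 21.1 kcal/mol; the cyanomethyl member's is the lower by 3.6 kcal/mol.

At ωB97M-V/def2-TZVP the barrier is 22.1 kcal/mol for the acetoxy member and 18.3 kcal/mol for the cyanomethyl member: the two lie 3.8 kcal/mol apart, and the cyanomethyl member has the lower barrier.

From M06-2X/def2-TZVP to ωB97M-V/def2-TZVP the acetoxy member's barrier moves by -2.6 kcal/mol and the cyanomethyl member's by -2.8 kcal/mol: the gap (the cyanomethyl member's barrier less the acetoxy member's) goes from -3.6 kcal/mol to -3.8 kcal/mol and so moves by 0.2 kcal/mol.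

Among 490 counted pairs that 505 reactions of the class form, the sizes of the moves have these medians: 2.3 kcal/mol for a barrier, 0.2 kcal/mol for a gap; for eight of ten gaps the move is 0.4 kcal/mol or less; where the gap is called at M06-2X/def2-TZVP, in 271 pairs, the order holds at ωB97M-V/def2-TZVP in 256, turns in none and is too close to call in 15; the count takes in this pair too.

Turning to a further pair of the class, the estimate of the gap at ωB97M-V/def2-TZVP is the gap at M06-2X/def2-TZVP, to within 0.4 kcal/mol in eight cases of ten; against a gap's 0.2 kcal/mol, a barrier's own median move is 2.3 kcal/mol: twice as much or more; none of these numbers says how accurate either level is.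

With 0.2 kcal/mol, the move of this pair's gap lies within the allowance of 0.4 kcal/mol; the order of the two holds, with the cyanomethyl member the lower at M06-2X/def2-TZVP as at ωB97M-V/def2-TZVP.

How often such an estimate holds was counted on some computed cases of the class; for further cases it may hold less often.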